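`O=[N+]([O-])c1ccc([C:9]2=[CH:10][C@H:2]3[O:4][C:11](=O)[C@:6]2(Cl)[CH:8]=[CH:1]3)cc1`

Which bonds must be made and broken among C6, C11, C2 and O4? Read the labels in the reaction as drawn: `O=[N+]([O-])c1ccc([C:9]2=[CH:10][C@H:2]3[O:4][C:11](=O)[C@:6]2(Cl)[CH:8]=[CH:1]3)cc1>>O=[C:11]=[O:4].O=[N+]([O-])c1ccc(-[c:9]2[c:6](Cl)[cH:8][cH:1][cH:2][cH:10]2)cc1`. As drawn, from left to right, this step is a retro-Diels-Alder loss of carbon dioxide from the bicyclic adduct of a 2-pyrone and an alkyne.

What do you have on the left? One molecule, `O=[C:11]1[O:4][C@H:2]2[CH:1]=[CH:8][C@:6]1(Cl)[C:9](c1ccc([N+](=O)[O-])cc1)=[CH:10]2`, a bicycle with C2 and C6 as its two bridgeheads. Three bridges join them. C9 and C10 form one, with a double bond between them; C8 and C1 form another, also with a double bond between them; C11 and O4 form the third, an ester link in which C11 also carries a doubly bonded oxygen. What sits at the bridgeheads? C6 bears the chlorine, and C2 bears a hydrogen. C9 bears a phenyl ring with a nitro group at the position opposite the link. C10, C8 and C1 each bear one hydrogen.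

And on the right? Two molecules. One is carbon dioxide, `O=[C:11]=[O:4]`, made of C11, O4 and the carbonyl oxygen. The other is `O=[N+]([O-])c1ccc(-[c:9]2[cH:10][cH:2][cH:1][cH:8][c:6]2Cl)cc1`, where the six carbons C9, C6, C8, C1, C2 and C10 form a benzene ring.

Which bonds are gone? C6-C11 breaks, and C2-O4 breaks. Which are new? No bond joins two atoms that were unbonded on the left; what you see instead are changes of order. O4-C11 rises to a double bond. C6-C8, C6-C9, C1-C2 and C2-C10, single on the left, gain double-bond character. C8-C1 and C9-C10, double on the left, become bonds of the benzene ring.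

Reaction energies are differences between the separate, relaxed molecules of the two sides; only the level of the energy changes: the geometries are those of B3LYP-D3(BJ)/def2-SVP; the energies are electronic, in the gas phase. This step's reaction energy reads -52.0 kcal/mol at B3LYP-D3(BJ)/def2-SVP and -57.7 kcal/mol at B3LYP-D3(BJ)/def2-TZVP; the shift is -5.7 kcal/mol. For this class (367 counted steps), the median shift is -5.2 kcal/mol and eight of ten fall between -6.1 kcal/mol and -4.8 kcal/mol; this step is among those counted and lies inside that span. Given a further step of the class, take 5.2 kcal/mol off the value at B3LYP-D3(BJ)/def2-SVP, and the result estimates its reaction energy at B3LYP-D3(BJ)/def2-TZVP, allowing 0.9 kcal/mol, that span's farthest reach from its median; such a margin covers the move from one level to the other and says nothing of the error left at the second. For this step the rule yields -52.0 kcal/mol less 5.2 kcal/mol, that is -57.2 kcal/mol, against -57.7 kcal/mol at B3LYP-D3(BJ)/def2-TZVP; 0.5 kcal/mol apart, inside the margin. This step's reaction energy is better taken from ωB97M-V/def2-TZVP, which on the same geometries gives -48.2 kcal/mol.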